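Two bonds have to be made in `C[N-:8][N+:4]#[C:9]C(F)(F)F.C[C:5](CO)=[CH2:2]>>C[N:8]1[N:4]=[C:9](C(F)(F)F)[CH2:2][C@:5]1(C)CO`, C9-C2 and N8-C5, at the expense of the multiple bonds C9-N4 and C2-C5.

As drawn, from left to right, this step is a 1,3-dipolar cycloaddition of a nitrile imine to an alkene.

The left side holds two molecules. In the nitrile imine, N8 carries a methyl group and the formal negative charge, and N4, bonded to N8 and C9 and to nothing else, carries the formal positive charge. C9 is triply bonded to N4 and carries the trifluoromethyl group. The alkene is a small allylic alcohol: C2 is its methylene end, and C5, the other alkene carbon, carries a methyl group and a hydroxymethyl group. The right side holds one molecule, a five-membered ring of N8, N4, C9, C2 and C5 in which both formal charges are gone. C2-C5 drops to a single bond, and C2 is a ring methylene between C9 and C5. C9-N4 is drawn as a double bond, the one double bond of the ring. C5 is a stereocentre on the product side, drawn with one configuration, and its four substituents are N8, C2, the methyl group and the hydroxymethyl group.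

The comparison is of electronic energies in the gas phase; a reaction energy is the difference between the separate, relaxed molecules of the two sides; both levels are run on one set of geometries, from B3LYP-D3(BJ)/def2-SVP. For this step the calculation gives a reaction energy of -71.7 kcal/mol at M06-2X/def2-TZVP and of -74.8 kcal/mol at ωB97M-V/def2-TZVP: the reaction energy shifts by -3.1 kcal/mol. Over 323 counted steps of this class, shifts run from -4.1 kcal/mol to -2.9 kcal/mol in eight cases of ten, with a median of -3.4 kcal/mol; this step is among those counted and lies inside that span. With a further step of this class in hand, take 3.4 kcal/mol off its reaction energy at M06-2X/def2-TZVP to estimate the one at ωB97M-V/def2-TZVP, give or take 0.7 kcal/mol (how far the span above reaches from its median); it is the shift's spread that the margin measures: how near either level comes to the true value is another matter. For this step the rule yields -71.7 kcal/mol less 3.4 kcal/mol, that is -75.1 kcal/mol, against -74.8 kcal/mol at ωB97M-V/def2-TZVP, 0.3 kcal/mol away, inside the margin.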